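The question: how high is the barrier of the step `C[C@:3]12[CH:4]=[CH:9][C@H:2]([C:11](=O)[O:5]1)[CH:1]=[C:6]2CO>>C[c:3]1[cH:4][cH:9][cH:2][cH:1][c:6]1CO.O=[C:11]=[O:5]`, and what does its transition state look like?

The forecaster could see the structures, the bonds that change, the level and the medium, and it could see no number of the calculation. As drawn, from left to right, this step is a retro-Diels-Alder loss of carbon dioxide from the bicyclic adduct of a 2-pyrone and an alkyne.

The structures show a ring of six carbons, C1, C2, C9, C4, C3 and C6, with double bonds between C1 and C6 and between C4 and C9. An ester bridge spans this ring: C2 is bonded to the carbonyl carbon C11, C11 to the oxygen O5, and O5 to C3. C3 carries a methyl group and C6 a hydroxymethyl group. Two bonds break, C2-C11 and C3-O5. C11 leaves with O5 and the carbonyl oxygen as carbon dioxide, and the six ring carbons remain as a benzene ring with the methyl and hydroxymethyl groups on neighbouring carbons.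

The forecaster reasoned that the driving force should be very large, since a bridged ester would go over into a benzene ring and a very stable linear molecule. It reasoned that a step with such a driving force would reach its transition state with the breaking bonds moderately stretched. In the forecaster's view the new ring would begin to make itself felt as soon as it started to flatten. The forecaster thought that the carbonyl double bond would need little rearrangement on its way into carbon dioxide. The forecaster concluded that the transition state would lie early on the path. The forecaster guessed a single figure for the barrier from the same reasoning.

For the lengths, the forecaster argued from the atoms at the breaking bonds. It reasoned that a fully substituted C3 would stabilise partial positive or radical character as O5 departed. It expected the less polar C2-C11 at its methine carbon to stretch less at the saddle point. The forecaster guessed a separation for each bond, with C3-O5 the longer of the two and both short of full cleavage.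

Now the calculation. Unless something else is named, an energy here is an electronic energy at B3LYP-D3(BJ)/def2-TZVP on geometries from B3LYP-D3(BJ)/def2-SVP in the gas phase, and a barrier is counted from the reactant at its lowest located minimum. For the two sides of the step the calculation has a -50.1 kcal/mol reaction energy in electronic energy between the separate, relaxed molecules of the two sides at B3LYP-D3(BJ)/def2-TZVP//B3LYP-D3(BJ)/def2-SVP in the gas phase. The path has a single stage, and its saddle point has a single imaginary frequency of 494i cm-1. The climb to that saddle point comes out as a barrier in electronic energy above the reactant at its lowest located minimum at B3LYP-D3(BJ)/def2-TZVP//B3LYP-D3(BJ)/def2-SVP in the gas phase that comes to 10.3 kcal/mol. The blind forecast of 23.0 kcal/mol for the barrier in electronic energy above the reactant at its lowest located minimum at B3LYP-D3(BJ)/def2-TZVP//B3LYP-D3(BJ)/def2-SVP in the gas phase was 12.7 kcal/mol too high.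

The geometry of the carbon-carbon bond along the path has C2-C11 at 1.55 Å at the reactant end of the path and C2-C11 at 1.72 Å at the transition state. The forecast of 2.15 Å for C2-C11 was 0.43 Å too long. For the carbon-oxygen bond the optimised structures have C3-O5 at 1.48 Å at the reactant end of the path and C3-O5 at 1.95 Å at the transition state. The forecast of 2.25 Å for C3-O5 was 0.30 Å too long.

The electrons come next. The bond orders are of Wiberg's kind, in the IAO basis and the charges are IAO charges, at B3LYP-D3(BJ)/def2-SVP. Around the ring, the bonds at C2 show C2-C9 with a bond order of 1.09 at the transition state and C2-C1 with a bond order of 1.09. Those at C3 show C4-C3 with a bond order of 1.14 and C3-C6 with a bond order of 1.11. The two ring bonds drawn double in the reactant stand at C9-C4 with a bond order of 1.74 and C1-C6 with a bond order of 1.70. In the departing unit the calculation has O5-C11 with a bond order of 1.39. The oxygen O5 carries -0.34 e on O5 at the reactant end of the path and -0.43 e on O5 at the transition state.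

How far has each breaking bond come? The two stand at C2-C11 with a bond order of 0.68 and C3-O5 with a bond order of 0.43. Of the stretching of the two breaking bonds in the imaginary mode, C2-C11 makes up 44%. C2-C11 stands at 25% of its change in bond order at the transition state, and C3-O5 stands at 50% of its change in bond order. Along the path C2-C11 lags behind C3-O5. The two breaking bonds have made 38% of their change in bond order on average at the transition state. The blind forecast that the transition state would be early holds: this is an early transition state. With the geometries unchanged, a better level, ωB97M-V/def2-TZVP, gives this step a barrier of 16.9 kcal/mol and a reaction energy of -40.6 kcal/mol.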